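Seen as drawn, `C[C@@H:6]([O:7][CH:3]=[CH2:4])[C:2]#[C:5]C=O>>C[CH:6]=[C:2]=[C:5](C=O)[CH2:4][CH:3]=[O:7]` invites one thought at once: which bonds must change? C4, the methylene end of the vinyl group, must bond to C5, the alkyne carbon that bears the aldehyde group, and O7-C6 must break. C3-O7 rises to a double bond, C4-C3 drops to a single bond, and C6-C2 rises to a double bond. The triple bond C2-C5 becomes a double bond of the allene, and the methyl group stays on C6.

As drawn, from left to right, this step is a propargyl Claisen-type [3,3]-sigmatropic rearrangement to an allene.

In the computed transition state, the group on the carbon losing its bond to oxygen is pseudo-equatorial: seen along the breaking bond, it lies farther than that carbon's hydrogen from the carbon beyond the oxygen; the pseudo-axial arrangement was not computed, so this barrier is that of the pseudo-equatorial arrangement alone and is not shown to be the reaction's lowest.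

The forecaster pictured C4 attacking C5 as O7-C6 let go, in one cyclic shift through a ring of six atoms. The forecaster argued that the aldehyde group on C5 would make that carbon electrophilic, a mistaken premise, since the group makes the far alkyne carbon, C2, the electrophilic one. On that premise, the forecaster reasoned that the same group should stabilise the partial negative charge building on the carbon chain as C4-C5 formed. The methyl group on C6 was thought to support the partial positive character developing at that carbon as O7-C6 stretched. The linear alkyne would have to bend, which should stiffen the step. The forecaster concluded that the aldehyde group and the secondary propargylic centre should bring the barrier down despite that stiffness. The forecaster expected C4-C5 to be still long at the transition state, at a distance typical of a carbon-carbon bond being made in a six-membered pericyclic ring. The breaking O7-C6 bond was thought to be stretched beyond a normal single bond but not yet severed. The forecaster pictured the transition state as a compromise between bond making and bond breaking, and it concluded that the transition state would be central.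

Barriers are counted from the minimum at the reactant end of the path; unless something else is named they are given in electronic energy, in the gas phase, at ωB97M-V/def2-TZVP//B3LYP-D3(BJ)/def2-SVP. The saddle point on this path has a single imaginary frequency of 412i cm-1. The climb to it comes out as a barrier of 26.0 kcal/mol in electronic energy above the minimum at the reactant end of the path at ωB97M-V/def2-TZVP//B3LYP-D3(BJ)/def2-SVP in the gas phase. The blind forecast of 27.0 kcal/mol for the barrier in electronic energy above the minimum at the reactant end of the path at ωB97M-V/def2-TZVP//B3LYP-D3(BJ)/def2-SVP in the gas phase was 1.0 kcal/mol too high, which counts as a hit. Over the whole step the calculation gives a reaction energy in electronic energy between the minima at the two ends of the path at ωB97M-V/def2-TZVP//B3LYP-D3(BJ)/def2-SVP in the gas phase that comes to -26.6 kcal/mol.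

The geometry comes next. For the new carbon-carbon bond the optimised structures have C4-C5 at 1.52 Å at the product end of the path and C4-C5 at 2.01 Å at the transition state. The forecast of 2.25 Å for C4-C5 was 0.24 Å too long. The carbon-oxygen bond that breaks stands at O7-C6 at 1.42 Å at the reactant end of the path and O7-C6 at 1.53 Å at the transition state. The forecast of 1.95 Å for O7-C6 was 0.42 Å too long. Of the stretching of the two forming and breaking bonds in the imaginary mode, C4-C5 makes up 96%.

The bond orders are of Wiberg's kind, in the IAO basis and the charges are IAO charges, at B3LYP-D3(BJ)/def2-SVP. The two bonds drawn as forming and breaking carry a C4-C5 bond order of 0.41 at the transition state and an O7-C6 bond order of 0.78. Elsewhere in the ring stand a C3-O7 bond order of 1.25 and a C6-C2 bond order of 1.12. The former vinyl and alkyne units show a C4-C3 bond order of 1.49 and a C2-C5 bond order of 2.20. In terms of progress, C4-C5 has covered 42% of the way to its product bond order, and O7-C6 has covered 16% of the way to its product bond order. The two forming and breaking bonds have made 29% of their change in bond order on average. On the position of the transition state along the path, the blind forecast that the transition state would be central does not hold: this is an early transition state.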